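The forecaster thought of a shift of carbon across the cyano group as soon as it saw the two structures. Let us put them on the board: `CC[C@@H:2](N)[C:6]#[N:3]` on the left, `CC[C@@H:2](N)[N+:3]#[C-:6]` on the right. C2 carries an amino group, an ethyl group and the cyano group. In the reactant C2 is bonded to the carbon end, C6. In the product it is bonded to the nitrogen end, N3. Two bonds change: C2-C6 breaks, C2-N3 forms, and the three reacting atoms make a ring of three at the saddle point.

How did the forecaster go on from there? It pictured C2 hovering over the middle of the cyano unit and would have it partly bonded to both ends. The forecaster reasoned that C2 would take on cation character while the cyano unit would leave like a cyanide bridging both ends. The forecaster argued that the amino group and the ethyl group should support positive charge on C2, and that the lone pair on the amino nitrogen should bring the barrier down. The forecaster held that breaking the bond to the nitrile carbon would still be costly. Both partial bonds were expected to be stretched beyond normal lengths, and the forming one was guessed to be the shorter of the pair. From the bridged shape the forecaster concluded that the transition state would be central.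

Now we turn to the calculation, geometry to begin with. The breaking bond starts with C2-C6 at 1.49 Å at the reactant end of the path, and the new bond ends with C2-N3 at 1.45 Å at the product end of the path. At the saddle point the calculation gives C2-N3 at 2.36 Å and C2-C6 at 2.22 Å at the transition state, with a single imaginary frequency of 313i cm-1. The guess that the forming bond would be the shorter of the pair at the saddle point does not hold.

How far has each bond changed there? A word on definitions: the bond orders are of Wiberg's kind, in the IAO basis and the charges are IAO charges. The calculation gives a C2-C6 bond order of 0.29 at the transition state and a C2-N3 bond order of 0.18. In terms of progress, C2-C6 has covered 73% of the way to its product bond order, while C2-N3 has covered 17% of the way to its product bond order. Averaged, on average the two forming and breaking bonds stand at 45% of their change in bond order. For the sequence, along the path C2-N3 lags behind C2-C6, and the path has a single stage.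

What about the charge picture? On the migrating carbon the calculation gives -0.01 e on C2 at the reactant end of the path and 0.15 e on C2 at the transition state. The carbon end of the cyano unit has 0.09 e on C6 at the reactant end of the path and -0.27 e on C6 at the transition state.

Now the energy, and a convention for it: unless something else is named, an energy here is an electronic energy at B3LYP-D3(BJ)/def2-SVP in the gas phase, and a barrier is counted from the minimum at the reactant end of the path. The calculation gives a 48.5 kcal/mol barrier in electronic energy above the minimum at the reactant end of the path at B3LYP-D3(BJ)/def2-SVP in the gas phase.

We go through the guesses one by one. On the climb, the blind forecast of 45.0 kcal/mol for the barrier in electronic energy above the minimum at the reactant end of the path at B3LYP-D3(BJ)/def2-SVP in the gas phase came out 3.5 kcal/mol too low. On the forming bond, the blind forecast of 1.95 Å for C2-N3 at the transition state came out 0.41 Å too short. On the breaking bond, the forecast of 2.00 Å for C2-C6 came out 0.22 Å too short. On the place of the saddle point along the path, the blind forecast that the transition state would be central holds: the saddle point is central.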